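`C[C:7]1=[C:4](CC#N)[CH2:9][S:2](=O)(=O)[CH2:3]1`

A methyl group sits on C7 and a methylene group bearing the cyano group sits on C4 in the reaction as drawn: `C[C:7]1=[C:4](CC#N)[CH2:9][S:2](=O)(=O)[CH2:3]1>>C[C:7]([C:4](CC#N)=[CH2:9])=[CH2:3].O=[S:2]=O`. C7 and C4 share the one carbon-carbon double bond of a five-membered ring. The other three ring atoms are C9, S2 and C3. C9 is a methylene carbon bonded to C4, C3 is a methylene carbon bonded to C7, and S2 stands between them and bears two doubly bonded oxygen atoms. No atom carries a formal charge on either side of the arrow.

What leaves the ring? S2 goes with both of its oxygen atoms, as sulfur dioxide, `O=S=O`. The four carbons C3, C7, C4 and C9 stay joined in an open chain, the diene `C=C(C)C(=C)CC#N`. One molecule gives two, and the ring is gone.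

Which bonds must change? C9-S2 breaks and C3-S2 breaks, so S2 has two carbon neighbours on the left of the arrow and none on the right. C9-C4 rises to a double bond. C7-C3 rises to a double bond. C4-C7 drops to a single bond.

Where do the groups end up? The methyl group stays on C7 and the arm with the cyano group stays on C4, and these two carbons are the inner carbons of the diene. C3 and C9 are its two methylene ends, each with the two hydrogens it had in the ring. The methylene group next to the cyano group and the carbon-nitrogen triple bond are the same on both sides of the arrow.

How high is the pass from this ring to the two products?

No structure was relaxed in a solvent: each number there rests on single points at the gas-phase geometries and is set against the gas phase; energies are electronic, at B3LYP-D3(BJ)/def2-SVP, the barrier counted from the minimum at the reactant end of the path; 0.5 kcal/mol or less counts as about the same. For this departure of S2 from the ring, the calculation finds a barrier of 21.0 kcal/mol in the gas phase. With the conductor-like model, acetonitrile raises the barrier by 2.1 kcal/mol; toluene raises it by 1.2 kcal/mol. With SMD, acetonitrile raises the barrier by 2.4 kcal/mol; toluene raises it by 1.5 kcal/mol. For each solvent the two continuum models, the conductor-like one and SMD, give barriers within 0.5 kcal/mol of each other.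

The charges are IAO charges. The labelled atoms are the five ring atoms C7, C4, C9, S2 and C3 as drawn, where C9-S2 and C3-S2 break, C9-C4 and C7-C3 rise to double bonds, and C4-C7 drops to a single bond. At the transition state the labelled atoms bear 0.65 e less charge, signs aside, than at the reactant end of the path. Of every 100 steps computed alike whose labelled atoms bear over 0.10 e less charge, signs aside, at the transition state, acetonitrile in the conductor-like model lowers the barrier in 31, leaves it about the same in 38 and raises it in 31: this step is one of the 31 with the higher barrier; in SMD acetonitrile raises this step's barrier. With the geometries unchanged, a better level, ωB97M-V/def2-TZVP, gives this step a gas-phase barrier of 34.7 kcal/mol.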